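What sits at the atoms that react? Read the drawing from left to right: `CN(C)C(=O)[CH:2]=[N+:5]=[N-:4].C[C:3]1=[CH:8]C1>>CN(C)C(=O)[C@@H:2]1[N:5]=[N:4][C@:3]2(C)C[C@H:8]12`. You find a dimethylamide group on C2, joined through its carbonyl carbon, and a methyl group on C3, while C8 carries one hydrogen. As drawn, from left to right, this step is a 1,3-dipolar cycloaddition of a diazo compound to an alkene.

Which molecules are these? On the left you have two. The diazo compound `CN(C)C(=O)[CH:2]=[N+:5]=[N-:4]` has C2 doubly bonded to N5 and N5 doubly bonded to N4, with a formal plus charge on N5 and a formal minus charge on N4. The alkene `C[C:3]1=[CH:8]C1` is a cyclopropene, a three-membered carbon ring whose double bond joins C3 and C8. On the right you have one molecule, `CN(C)C(=O)[C@@H:2]1[N:5]=[N:4][C@:3]2(C)C[C@H:8]12`. Its five-membered ring runs through C2, N5, N4, C3 and C8, and it shares C3 and C8 with a three-membered ring, whose third member is a methylene carbon.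

What is new on the product side? Two bonds: C2-C8 forms, and N4-C3 forms. And what is gone? C2-N5 drops to a single bond, and C8-C3 drops to a single bond. The formal charges on N5 and N4 are gone as well. You also see the product drawn with its configuration set at C2, C3 and C8.

The geometries, the harmonic frequencies and the energies all come from one level, B3LYP-D3(BJ)/def2-SVP in the gas phase; both reaction energies are taken between the separate, relaxed molecules of the two sides, the reactant side's energy being taken off the product side's; the class is one in which two molecules become one. A correction of +5.3 kcal/mol leads from this step's reaction energy of -53.5 kcal/mol in electronic energy to -48.2 kcal/mol with zero-point energy. The correction is a change in zero-point energy, the energy that every vibration keeps even at absolute zero: one molecule made from two has more vibrations than the two had together. For the 22,029 computed steps of whatever class in which two molecules become one, the largest with 28 non-hydrogen atoms, the median of the corrections is +4.5 kcal/mol and four in five fall between +3.4 kcal/mol and +5.6 kcal/mol; a step of an unknown class can go by this: add 4.5 kcal/mol to its electronic reaction energy, give or take 1.1 kcal/mol. That count is mostly of cycloadditions, though, and a whole class of any kind can lie outside its margin. Set apart as this class, 719 counted steps show a median correction of +4.9 kcal/mol, with +4.1 kcal/mol to +5.6 kcal/mol for four in five; this step lies inside that range. For a further step of the class: add 4.9 kcal/mol to its electronic reaction energy to obtain the one with zero-point energy; margin 0.8 kcal/mol, that range's farthest reach from its median; neither margin says how accurate a reaction energy is at this level: each measures the spread of the correction. The coarser rule, worked on this step, gives -49.0 kcal/mol where the calculation has -48.2 kcal/mol: 0.8 kcal/mol apart, inside the coarser rule's margin of 1.1 kcal/mol. By the class's rule the estimate is -53.5 kcal/mol plus 4.9 kcal/mol, or -48.6 kcal/mol: a gap of 0.4 kcal/mol to the computed -48.2 kcal/mol, inside that rule's margin of 0.8 kcal/mol; here the class's rule comes nearer.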